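In `[CH:7]#[N+:2][CH2-:3].CS[C:5](C)=[CH2:6]>>CS[C@@:5]1(C)[CH:7]=[N:2][CH2:3][CH2:6]1`, the bonds to be made are C7-C5 and C3-C6. As drawn, from left to right, this step is a 1,3-dipolar cycloaddition of a nitrile ylide to an alkene. No connection between two atoms is lost: C5-C6 drops to a single bond, and the carbon-nitrogen triple bond becomes a double bond. The nitrile ylide is a three-atom unit in which C7, bearing one hydrogen, is triply bonded to N2, the atom with the positive formal charge; N2 is singly bonded to C3, a methylene carbon with the negative formal charge. In the alkene, C6 is a terminal methylene carbon, and C5 bears a methyl group and a methylthio group. The product is one neutral molecule, a five-membered ring made up of C5, C7, N2, C3 and C6. C5 is a stereocentre there, drawn with one configuration. The two levels differ in how the energy is computed, not in the structures: the geometries are those of B3LYP-D3(BJ)/def2-SVP; the comparison is of electronic energies in the gas phase; each reaction energy is taken between the separate, relaxed molecules of the two sides. This step's reaction energy reads -70.6 kcal/mol at B3LYP-D3(BJ)/def2-SVP and -76.4 kcal/mol at ωB97M-V/def2-TZVP, a shift of -5.8 kcal/mol. In this class, with 262 steps counted, the shift has its median at -6.6 kcal/mol; -7.9 kcal/mol to -5.8 kcal/mol holds eight of ten; among those counted, this step lies at the upper end of that span. With a further step of this class in hand, the reaction energy at ωB97M-V/def2-TZVP is estimated as the one at B3LYP-D3(BJ)/def2-SVP less 6.6 kcal/mol, with a margin of 1.3 kcal/mol (how far that span reaches from its median); the margin tells how well the one level can stand in for the other in this class, not how accurate either is. Worked on this step, -70.6 kcal/mol less 6.6 kcal/mol makes -77.2 kcal/mol, against -76.4 kcal/mol at ωB97M-V/def2-TZVP; the two values lie 0.8 kcal/mol apart, inside the margin.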